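A: The forecaster could see the structures, the bonds that change, the level and the medium. It could see no number of the calculation.

B: Then start with the drawing.

A: The step as drawn is `C[c:8]1[n:6][n:9][n:5](-c2cccc(-c3ccccc3Cl)c2)[n:7]1>>C[C:8]#[N+:7][N-:5]c1cccc(-c2ccccc2Cl)c1.[N:6]#[N:9]`.

The step drawn here, read from left to right, is a loss of dinitrogen from a 2,5-disubstituted tetrazole to a nitrile imine.

B: Walk me round the ring.

A: The reactant is a five-membered ring of one carbon and four nitrogens. Its atoms run C8, N6, N9, N5, N7 and back to C8. C8 bears the methyl group. N5 bears a phenyl ring, and that ring carries an ortho-chlorophenyl ring at its meta position. In the drawing C8-N6 and N5-N9 break, N6 and N9 leave as dinitrogen, and N7 stays bound to C8 and N5.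

B: What did the forecaster make of the barrier from that alone?

A: The forecaster judged that the ring would have to give up its stabilisation before forming dinitrogen paid anything back. It reasoned that the nitrile imine would itself be a high-energy dipole. The forecaster concluded that the barrier would carry both costs.

B: And the two breaking bonds?

A: The forecaster reasoned that breaking C8-N6 would let C8-N7 rise to a triple bond. It expected C8-N6 to stretch more than N5-N9.

B: What look did it give the transition state?

A: The forecaster pictured both bonds stretched past their ring values yet still unsevered. It concluded that the transition state should be central.

B: Now the calculation. On what footing do its energies stand?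

A: Here what follows is electronic energy at ωB97X-D/def2-SVP on geometries from B3LYP-D3(BJ)/def2-SVP in the gas phase wherever nothing else is named, with each barrier counted from the minimum at the reactant end of the path.

B: What separates the two ends?

A: The step comes with a 25.4 kcal/mol reaction energy in electronic energy between the minima at the two ends of the path at ωB97X-D/def2-SVP//B3LYP-D3(BJ)/def2-SVP in the gas phase.

B: And how high is the climb?

A: The calculation gives a barrier of 49.6 kcal/mol in electronic energy above the minimum at the reactant end of the path at ωB97X-D/def2-SVP//B3LYP-D3(BJ)/def2-SVP in the gas phase. The blind forecast of 40.0 kcal/mol for the barrier in electronic energy above the minimum at the reactant end of the path at ωB97X-D/def2-SVP//B3LYP-D3(BJ)/def2-SVP in the gas phase was 9.6 kcal/mol too low.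

B: On to the geometry. Take the carbon-nitrogen bond.

A: The path starts with C8-N6 measuring 1.36 Å at the reactant end of the path. The optimised saddle point has C8-N6 measuring 1.78 Å at the transition state. The forecast of 2.02 Å for C8-N6 was 0.24 Å too long.

B: And the nitrogen-nitrogen bond that goes?

A: The ring starts with N5-N9 measuring 1.33 Å at the reactant end of the path. The saddle point has N5-N9 measuring 2.19 Å at the transition state. The forecast of 1.76 Å for N5-N9 was 0.43 Å too short.

B: How do the electrons stand at that point?

A: Bond orders are Wiberg bond orders in the IAO basis and charges are IAO charges, at B3LYP-D3(BJ)/def2-SVP. The saddle point carries a C8-N6 bond order of 0.54 at the transition state and an N5-N9 bond order of 0.31. Beside these stand a C8-N7 bond order of 1.91 and an N9-N6 bond order of 2.51.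

B: What of the charges on the ring nitrogens?

A: The ring has N5 with a charge of 0.15 e at the reactant end of the path, and the saddle point has N5 with a charge of -0.18 e at the transition state. For the departing nitrogen bound to C8, the ring has N6 with a charge of -0.21 e at the reactant end of the path, and the saddle point has N6 with a charge of -0.05 e at the transition state.

B: What does the motion across the saddle look like?

A: The structure has a single imaginary frequency of 440i cm-1. Of the stretching of the two breaking bonds in the imaginary mode, C8-N6 makes up 88%.

B: And the sequence along the path?

A: The path has a single stage, and along the path N5-N9 changes before C8-N6. The two breaking bonds show a synchronicity of 0.88 at the transition state.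

B: How far has each come on its way to the product?

A: C8-N6 has covered 60% of the way to its product bond order at the transition state. N5-N9 has covered 76% of the way to its product bond order.

B: Where does that leave the transition state on the path?

A: On average the two breaking bonds stand at 68% of their change in bond order. The blind forecast that the transition state would be central does not hold: the transition state is late. This step's reaction energy is better taken from ωB97M-V/def2-TZVP, which on the same geometries gives +19.8 kcal/mol. ωB97X-D/def2-SVP puts the barriers of this class too high, and here B3LYP-D3(BJ)/def2-SVP happens to be the better guide: in the gas phase it gives this step an electronic barrier of 39.0 kcal/mol above the minimum at the reactant end of the path.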